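I start with what hangs on the reacting atoms. In `Clc1ccc([C:1]#[N+:2][S-:7])cc1.C[C:3](C)=[CH2:4]>>C[C:3]1(C)[S:7][N:2]=[C:1](c2ccc(Cl)cc2)[CH2:4]1`, C1 bears a para-chlorophenyl ring and a triple bond to N2, and N2 carries S7 at the end of the chain. N2 has the formal plus charge and S7 the formal minus charge. C3 bears two methyl groups. C4 is a bare methylene end.

The step drawn here, read from left to right, is a 1,3-dipolar cycloaddition of a nitrile sulfide to an alkene.

Now I read the bonds. Two new bonds form: C1-C4 and S7-C3. C4-C3 drops to a single bond. C1-N2 stands as a double bond in the product. The product has a five-membered ring. I commit to that picture and turn to the energy.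

What could be guessed from the structures alone? The forecaster reasoned that a nitrile sulfide should be a weakly bound dipole of high energy. It reasoned that such a dipole should meet the alkene over a low barrier. It thought the two methyl groups should raise the alkene's filled orbital and help further. It argued, mistakenly, that the reaction should trade the carbon-carbon pi bond and the weak sulfur-nitrogen bond for two new single bonds and a strong carbon-nitrogen double bond; in fact the sulfur-nitrogen bond stays, and the carbon-nitrogen double bond is what remains when the triple bond gives up a pi bond. It concluded that the step should run strongly downhill.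

So how high is the climb? I need a convention before I need a number. Barriers are counted from the separated molecules; unless something else is named they are given in electronic energy, in the gas phase, at ωB97M-V/def2-TZVP//B3LYP-D3(BJ)/def2-SVP. The calculation gives a barrier in electronic energy above the separated molecules at ωB97M-V/def2-TZVP//B3LYP-D3(BJ)/def2-SVP in the gas phase that comes to 11.0 kcal/mol. The blind forecast of 12.0 kcal/mol for the barrier in electronic energy above the separated molecules at ωB97M-V/def2-TZVP//B3LYP-D3(BJ)/def2-SVP in the gas phase came out 1.0 kcal/mol too high, which counts as a hit.

That is one barrier of several, so I go through the kinds of energy. With zero-point energy I have a barrier in electronic energy with zero-point energy above the separated molecules at ωB97M-V/def2-TZVP//B3LYP-D3(BJ)/def2-SVP in the gas phase that comes to 11.9 kcal/mol. Enthalpy brings a barrier in enthalpy above the separated molecules at ωB97M-V/def2-TZVP//B3LYP-D3(BJ)/def2-SVP in the gas phase that comes to 11.5 kcal/mol.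

The free energy of activation is the difference in free energy between the saddle point and the separated molecules, at a given temperature and standard state. Here I find a barrier in free energy (harmonic, 1 atm) above the separated molecules at ωB97M-V/def2-TZVP//B3LYP-D3(BJ)/def2-SVP in the gas phase that comes to 23.5 kcal/mol. The Grimme treatment brings a barrier in free energy (low modes after Grimme, 1 atm) above the separated molecules at ωB97M-V/def2-TZVP//B3LYP-D3(BJ)/def2-SVP in the gas phase that comes to 24.1 kcal/mol. Turning to the molar standard state, I get a barrier in free energy (harmonic, 1 M) above the separated molecules at ωB97M-V/def2-TZVP//B3LYP-D3(BJ)/def2-SVP in the gas phase that comes to 21.6 kcal/mol. With both changes I reach a barrier in free energy (low modes after Grimme, 1 M) above the separated molecules at ωB97M-V/def2-TZVP//B3LYP-D3(BJ)/def2-SVP in the gas phase that comes to 22.3 kcal/mol.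

Now the level of theory. On the geometries optimised at B3LYP-D3(BJ)/def2-SVP, the saddle point's and those of the minima on both sides, the barrier in electronic energy above the separated molecules in the gas phase comes to 6.0 kcal/mol at B3LYP-D3(BJ)/def2-SVP, 12.3 kcal/mol at M06-2X/def2-TZVP, 12.7 kcal/mol at ωB97X-D/def2-TZVP and 11.0 kcal/mol at ωB97M-V/def2-TZVP. I take the shifts one at a time. Set against B3LYP-D3(BJ)/def2-SVP, M06-2X/def2-TZVP//B3LYP-D3(BJ)/def2-SVP raises the barrier, counted from the separated molecules, by 6.4 kcal/mol, both in electronic energy in the gas phase. Likewise, set against B3LYP-D3(BJ)/def2-SVP, ωB97X-D/def2-TZVP//B3LYP-D3(BJ)/def2-SVP raises the barrier, counted from the separated molecules, by 6.7 kcal/mol, both in electronic energy in the gas phase.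

Where does the step lead? I note a -36.8 kcal/mol reaction energy in electronic energy between the minima at the two ends of the path at B3LYP-D3(BJ)/def2-SVP in the gas phase. I also note a -46.4 kcal/mol reaction energy in electronic energy between the minima at the two ends of the path at ωB97M-V/def2-TZVP//B3LYP-D3(BJ)/def2-SVP in the gas phase. The last figure is a -51.9 kcal/mol reaction energy in electronic energy between the separate, relaxed molecules of the two sides at ωB97M-V/def2-TZVP//B3LYP-D3(BJ)/def2-SVP in the gas phase. The blind forecast of -52.0 kcal/mol for the reaction energy in electronic energy between the separate, relaxed molecules of the two sides at ωB97M-V/def2-TZVP//B3LYP-D3(BJ)/def2-SVP in the gas phase came out 0.1 kcal/mol too low, which counts as a hit.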